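What does the step `O=[C:3](O)[NH:6][CH:7]=[O:4]>>[H]/[N:6]=[CH:7]/[O:4][C:3](=O)O` do to its bonds, and what barrier does it carry?

The bonds change in a ring of four atoms at the saddle point: C3, N6, C7 and O4. The steps classed with this one are steps that start from one molecule, taken from two public data sets and computed anew; they share one pattern of bonds with it: a carbon-oxygen bond forms, a carbon-nitrogen bond breaks, a carbon-nitrogen single bond becomes a double bond and a carbon-oxygen double bond becomes a single bond. The sorting looks at the changing bonds and at which of them share an atom, at nothing beyond in the molecule; the members hold up to 10 non-hydrogen atoms.

The reactant is a carbamic acid whose nitrogen carries a formyl group. Its six non-hydrogen atoms are two carbons, one nitrogen and three oxygens. N6 stands between two carbonyl carbons, C3 and C7, joined to each by a single bond, and it bears one hydrogen. C3 is the acid carbon: beside N6 it carries a hydroxyl group and a doubly bonded oxygen. C7 is the formyl carbon: it bears one hydrogen and is doubly bonded to O4. In the reactant, O4 has no bond to C3, and the two stand three bonds apart along the chain, through C7 and N6. In the step, C3-O4 forms and N6-C3 breaks. N6-C7 rises to a double bond, and C7-O4 drops to a single bond. In the product, O4 bridges C7 and C3, and C3 now bears three oxygens. N6 stands at the end of the chain, with its hydrogen and a double bond to C7.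

The two barriers told here count from the minimum at the reactant end of the path; in this class one molecule passes through the saddle point; all at B3LYP-D3(BJ)/def2-SVP in the gas phase, the geometries and harmonic frequencies too. The zero-point energy is the vibrational energy left at absolute zero; the saddle point's share less the starting point's is added to the electronic barrier. This step has an electronic barrier of 48.3 kcal/mol; with zero-point energy it stands at 46.4 kcal/mol: a correction of -1.9 kcal/mol. 111 steps counted for the class: a median correction of -2.5 kcal/mol, four in five between -2.8 kcal/mol and -1.6 kcal/mol; this step's correction lies inside that range. To estimate a further step of this class, take 2.5 kcal/mol off its electronic barrier and expect to be within 0.9 kcal/mol, as for at least four in five counted steps. On this step the rule predicts 45.8 kcal/mol, the calculation finds 46.4 kcal/mol, 0.6 kcal/mol away, inside the margin.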